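`CC(=O)N[C:8](/[CH:5]=[CH:9]\[CH:2]=[CH2:4])=[CH2:3]`

Look at the bonds before anything else, and take them from the drawing. C4-C3 forms, the one new bond. No bond breaks. Around the new bond the double bonds shift: C4-C2, C9-C5 and C8-C3 each drop to a single bond, and C2-C9 and C5-C8 each rise to a double bond. The open chain closes to a six-membered ring.

Now, what is varied? You have two reactants, the acetamido member `[CH2:4]=[CH:2]/[CH:9]=[CH:5]\[C:8](=[CH2:3])NC(C)=O` and the phenoxy member `[CH2:4]=[CH:2]/[CH:9]=[CH:5]\[C:8](=[CH2:3])Oc1ccccc1`. They differ in one group and in nothing else, the group on C8. Where does that group sit relative to the reacting atoms? C8 is bonded to C3, one end of the new bond, and C8 itself carries two bonds that change their order, C5-C8 and C8-C3.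

That leaves you with open questions. What does this one change do to the barrier? What happens at the transition state? And where does each member end up?

For the energies, the level is ωB97M-V/def2-TZVP//B3LYP-D3(BJ)/def2-SVP in the gas phase and the energies are given in electronic energy, unless something else is named; a barrier is counted from the reactant at its lowest located minimum. In the calculation, going from the phenoxy member to the acetamido member lowers the barrier in electronic energy above the reactant at its lowest located minimum at ωB97M-V/def2-TZVP//B3LYP-D3(BJ)/def2-SVP in the gas phase by 2.2 kcal/mol, from 29.3 kcal/mol to 27.1 kcal/mol.

Now turn to the transition states of the two members and hold them side by side. For what comes next, by bond order is meant the Wiberg bond order in the IAO basis, by charge the IAO charge, at B3LYP-D3(BJ)/def2-SVP. How long is C4-C3 at the saddle point, and what charge sits on C4 and on C3? Compare the two computed structures, and you find that the two members are about the same in the C4-C3 distance, the charge on C4 and the charge on C3, all at the transition state.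

Where does each saddle point stand along the path? Taking the members in turn, the transition state of the acetamido member is early, while the transition state of the phenoxy member is central.

And where does the step end, once the ring has closed? The computed energies of the two sides say that the reaction energy in electronic energy between the separate, relaxed molecules of the two sides at ωB97M-V/def2-TZVP//B3LYP-D3(BJ)/def2-SVP in the gas phase for the acetamido member, -23.2 kcal/mol, is lower than that for the phenoxy member, -21.7 kcal/mol.

One further pair of barriers closes the case: in the calculation, the barrier in electronic energy above the reactant at its lowest located minimum at B3LYP-D3(BJ)/def2-SVP in the gas phase for the acetamido member, 25.0 kcal/mol, is lower than that for the phenoxy member, 26.9 kcal/mol.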